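Start with what is drawn. The reactant `Clc1ccccc1[C@H:2]1C[CH:8]=[CH:3][CH:6]=[CH:5]1` is a six-membered ring holding a conjugated diene and two saturated carbons. One saturated carbon is a plain methylene. The other is C2, which carries the hydrogen H2 and the chlorophenyl group, with the chlorine on the aryl carbon next to the point of attachment. From C2 the diene runs through C5, C6 and C3 to C8, and C8 is joined to the methylene that leads back to C2. In the product `Clc1ccccc1[C:2]1=[CH:5][CH:6]=[CH:3][CH2:8]C1` the hydrogen sits on C8. On the way H2-C2 breaks and H2-C8 forms. C2-C5 rises to a double bond and C5-C6 drops to a single bond. C6-C3 rises to a double bond and C3-C8 drops to a single bond. The aryl group now stands on a carbon of the diene.

What would one expect from these drawings alone? The forecaster pictured a hydrogen shift through a cyclic arrangement in which both bonds to H2 would be partly made at once. It reasoned that neither bond should run in front of the other, and that no intermediate should appear, so that the path would pass over a single saddle point. The forecaster thought that the aryl group would come into conjugation with the new double bond in the product, and that some of this should already be felt at the saddle point. It reasoned that this should bring the barrier below that of a ring lacking the aryl group. The chlorine was thought to be too remote to alter the course. To the forecaster the saddle of such a shift should be fairly symmetric, so its position was guessed as central.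

Now the path itself, from the reactant end. Two conventions come before it: energies are given in electronic energy at B3LYP-D3(BJ)/def2-SVP in the gas phase, unless something else is named, and a barrier is counted from the minimum at the reactant end of the path. Also, bond orders are Wiberg bond orders in the IAO basis and charges are IAO charges.

The thing to watch near the start of the stretch is where H2 stands between its two carbons: at 8% of the stretch of the path in which the bonds change the electronic energy at B3LYP-D3(BJ)/def2-SVP in the gas phase is 18.0 kcal/mol above the minimum at the reactant end of the path, with H2-C8 at 2.00 Å (bond order 0.05), H2-C2 at 1.13 Å (0.83).

The next place to look is the top. For the climb the calculation gives a barrier of 38.7 kcal/mol in electronic energy above the minimum at the reactant end of the path at B3LYP-D3(BJ)/def2-SVP in the gas phase. A single-point energy on the same geometry yields a barrier of 41.3 kcal/mol in electronic energy above the minimum at the reactant end of the path at ωB97M-V/def2-TZVP//B3LYP-D3(BJ)/def2-SVP in the gas phase. On the height, the blind forecast of 35.0 kcal/mol for the barrier in electronic energy above the minimum at the reactant end of the path at B3LYP-D3(BJ)/def2-SVP in the gas phase was 3.7 kcal/mol too low.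

Where along the stretch does that top lie? The blind forecast that the transition state would be central holds: judged by how far the bond changes have come, the transition state is central.

How many stages does the profile have? As to the form of the profile, the forecast that the path would run in one stage holds: the path runs in one stage.

Do the two bonds to H2 keep pace? H2-C2 reaches half of its change at 48% of the stretch of the path in which the bonds change, and H2-C8 reaches half of its change at 53% of that stretch. Regarding the sequence: the blind forecast that the two bonds would change together along the path is left without a verdict here.

It remains to look at H2 close to the product end, with the same two distances in view: at 92% of the stretch of the path in which the bonds change the electronic energy at B3LYP-D3(BJ)/def2-SVP in the gas phase is 16.3 kcal/mol above the minimum at the reactant end of the path, with H2-C8 at 1.14 Å (bond order 0.85), H2-C2 at 1.99 Å (0.05).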